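Notes for later, starting from the drawing: `C[C:2]1(C)[CH2:3][N:7](c2ccoc2)[C:6]1=O>>C[C:2](C)=[CH2:3].O=[C:6]=[N:7]c1ccoc1`. C2 carries two methyl groups and is bonded to the carbonyl carbon C6. C3 is a methylene, bonded to C2 and to N7. N7 carries a furan ring and is bonded to C6. So C2, C3, N7 and C6 make up a four-membered ring. Reading left to right, C2-C6 breaks and C3-N7 breaks. Of the two ring bonds that remain, C2-C3 rises to a double bond in the alkene and N7-C6 rises to a double bond in the isocyanate. The two methyl groups stay on C2, the furan ring stays on N7, and the carbonyl oxygen stays on C6.

As drawn, from left to right, this step is a [2+2] cycloreversion of a beta-lactam to an alkene and an isocyanate.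

Open points: how high is the saddle point between the ring and the two fragments? From which minimum is that height counted? What do other levels make of the same structures? What does a surrounding medium do to the barrier? And where does the step end?

Here the level is ωB97M-V/def2-TZVP//B3LYP-D3(BJ)/def2-SVP in the gas phase, energies are told in electronic energy and a barrier is measured from the reactant at its lowest located minimum, save where something else is named. The calculation gives a 56.4 kcal/mol barrier in electronic energy above the reactant at its lowest located minimum at ωB97M-V/def2-TZVP//B3LYP-D3(BJ)/def2-SVP in the gas phase.

Now the zero of the count. The path itself has an end on the reactant side, and that end is a starting point of its own. Counted from there, the climb comes out as a 56.2 kcal/mol barrier in electronic energy above the minimum at the reactant end of the path at ωB97M-V/def2-TZVP//B3LYP-D3(BJ)/def2-SVP in the gas phase.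

Next, hold the structures fixed and change the level. One set of structures, the saddle point and the minima on both sides as optimised at B3LYP-D3(BJ)/def2-SVP, gives a barrier in electronic energy above the reactant at its lowest located minimum in the gas phase of 53.0 kcal/mol at B3LYP-D3(BJ)/def2-SVP, 50.2 kcal/mol at B3LYP-D3(BJ)/6-31G(d), 55.3 kcal/mol at M06-2X/def2-TZVP, 61.9 kcal/mol at ωB97X-D/def2-SVP and 56.4 kcal/mol at ωB97M-V/def2-TZVP. Shift by shift, from B3LYP-D3(BJ)/def2-SVP to B3LYP-D3(BJ)/6-31G(d)//B3LYP-D3(BJ)/def2-SVP the barrier, counted from the reactant at its lowest located minimum, falls by 2.8 kcal/mol; both barriers are in electronic energy in the gas phase. Next, from B3LYP-D3(BJ)/def2-SVP to M06-2X/def2-TZVP//B3LYP-D3(BJ)/def2-SVP the barrier, counted from the reactant at its lowest located minimum, rises by 2.3 kcal/mol; both barriers are in electronic energy in the gas phase. And from B3LYP-D3(BJ)/def2-SVP to ωB97X-D/def2-SVP//B3LYP-D3(BJ)/def2-SVP the barrier, counted from the reactant at its lowest located minimum, rises by 8.9 kcal/mol; both barriers are in electronic energy in the gas phase.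

Last, the medium, with four continuum settings to go through. Going from the gas phase to a conductor-like polarizable continuum model of acetonitrile at B3LYP-D3(BJ)/def2-SVP, in electronic energy, moves the barrier, counted from the reactant at its lowest located minimum, by 0.8 kcal/mol: the two values count as about the same. Then, going from the gas phase to the SMD (solvation model based on density) continuum model of acetonitrile at B3LYP-D3(BJ)/def2-SVP, in electronic energy, moves the barrier, counted from the reactant at its lowest located minimum, by 0.3 kcal/mol: the two values count as about the same. Next, going from the gas phase to a conductor-like polarizable continuum model of toluene at B3LYP-D3(BJ)/def2-SVP, in electronic energy, moves the barrier, counted from the reactant at its lowest located minimum, by 0.4 kcal/mol: the two values count as about the same. And going from the gas phase to the SMD (solvation model based on density) continuum model of toluene at B3LYP-D3(BJ)/def2-SVP, in electronic energy, moves the barrier, counted from the reactant at its lowest located minimum, by 0.6 kcal/mol: the two values count as about the same.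

Where does the step lead, then? The path has a 12.7 kcal/mol reaction energy in electronic energy between the minima at the two ends of the path at B3LYP-D3(BJ)/def2-SVP in the gas phase. It also has a 14.9 kcal/mol reaction energy in electronic energy between the minima at the two ends of the path at ωB97M-V/def2-TZVP//B3LYP-D3(BJ)/def2-SVP in the gas phase.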